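How high is the barrier for `C[SiH:5](C)[C:3](c1cccc(Cl)c1)=[O:6]>>C[SiH:5](C)[O:6][C:3]c1cccc(Cl)c1`, and what does its transition state look like?

On seeing these structures the forecaster thought that a high-energy carbene would come out of a conjugated aryl ketone. Let us read the drawing slowly with that thought in mind, because you can do this part with a pencil, and it is worth doing before any energy enters. In the reactant, silicon carries two methyl groups and a hydrogen, and it is bonded to C3, the carbonyl carbon. C3 also bears the chlorinated aryl ring, and O6 is the carbonyl oxygen. In the product, silicon sits on O6, and C3 has two neighbours left, the ring and O6. The methyl groups and the hydrogen stay on silicon, and the chlorine keeps its place on the ring. So Si5-O6 forms, Si5-C3 breaks, and C3-O6 drops to a single bond. Keep those three atoms in view for the rest of this answer.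

As drawn, from left to right, this step is a 1,2-shift of silicon from carbon to oxygen in an acylsilane.

Now follow the reasoning from the structures alone. The forecaster pictured silicon bridging the carbon-oxygen bond in one unimolecular move. It reasoned that the affinity of silicon for oxygen would help the step along, and that the oxygen lone pair and the aryl ring should stabilise the carbene. Even so, the step should be clearly endergonic. The forecaster thought the aryl ring would stabilise both ends of the step, and that the chlorine should raise the barrier slightly. The forecaster expected a rearrangement that would be slow yet thermally accessible, and it guessed a figure for the barrier. The forecaster inferred that a climb to a carbene should give a late transition state, one that would resemble the carbene more than the ketone. Silicon should then be closely bound to O6 at the saddle point, and Si5-C3 should be stretched but unbroken. The forecaster guessed a length for each of these two bonds.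

Now let us set the calculation beside that reasoning, one item at a time, starting with the energy. For the conventions, barriers are counted from the minimum at the reactant end of the path; unless something else is named they are given in free energy (low modes after Grimme, 1 atm), in the gas phase, at M06-2X/def2-TZVP//B3LYP-D3(BJ)/def2-SVP. For this step the calculation gives a barrier in free energy (low modes after Grimme, 1 atm) above the minimum at the reactant end of the path at M06-2X/def2-TZVP//B3LYP-D3(BJ)/def2-SVP in the gas phase that comes to 29.2 kcal/mol. The blind forecast of 29.5 kcal/mol for the barrier in free energy (low modes after Grimme, 1 atm) above the minimum at the reactant end of the path at M06-2X/def2-TZVP//B3LYP-D3(BJ)/def2-SVP in the gas phase was 0.3 kcal/mol too high, which counts as a hit. Next comes a reaction energy in free energy (low modes after Grimme, 1 atm) between the minima at the two ends of the path at M06-2X/def2-TZVP//B3LYP-D3(BJ)/def2-SVP in the gas phase that comes to 22.7 kcal/mol.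

Turn now to the saddle point itself. It has a single imaginary frequency of 155i cm-1, and the path has a single stage. In the motion across it, Si5-O6 makes up 43% of the stretching of the two forming and breaking bonds in the imaginary mode, and Si5-C3 makes up 57% of the stretching of the two forming and breaking bonds in the imaginary mode.

Look at one bond at a time, and take the one that breaks. The optimised structures have Si5-C3 at 1.95 Å at the reactant end of the path and Si5-C3 at 2.05 Å at the transition state. The forecast of 2.35 Å for Si5-C3 was 0.30 Å too long. Then take the bond that forms, where the computed geometry has Si5-O6 at 1.86 Å. On this distance, the forecast of 1.92 Å for Si5-O6 was 0.06 Å too long, which counts as a hit. The path ends with Si5-O6 at 1.74 Å at the product end of the path.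

Distances are one way to see a saddle point, and bonding is another. Let me define the terms. Charges are IAO charges and bond orders are Wiberg bond orders in the IAO basis, at B3LYP-D3(BJ)/def2-SVP. On silicon the path starts with a charge of 0.88 e on Si5 at the reactant end of the path and arrives at a charge of 1.10 e on Si5 at the transition state. On the carbon the pair is a charge of 0.12 e on C3 at the reactant end of the path and a charge of 0.02 e on C3 at the transition state. On the oxygen the pair is a charge of -0.40 e on O6 at the reactant end of the path and a charge of -0.47 e on O6 at the transition state. The bonds themselves show an Si5-O6 bond order of 0.42, an Si5-C3 bond order of 0.49 and a C3-O6 bond order of 1.55.

How far has each bond come? Si5-O6 has covered 60% of the way to its product bond order, and Si5-C3 has covered 45% of the way to its product bond order. Si5-O6 is further along than Si5-C3 at the transition state. On average the two forming and breaking bonds stand at 52% of their change in bond order at the transition state. As to where the saddle point stands on the path, the blind forecast that the transition state would be late does not hold: the saddle point is central.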